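I begin with what the forecaster could see. It saw the drawn structures, the list of bonds that change, the level and the medium. It saw no number of the calculation.

The reactants are `C[C:4](N)=[O:1]` and `O=[CH:8][CH3:7]`. The product is one molecule, `C[C:4](N)([O:1][CH:8]=O)[CH3:7]`. I read the changes off the drawings. C4-C7 forms. C8-O1 forms. C7-C8 breaks. C4-O1 drops to a single bond. The reacting atoms C4, O1, C8 and C7 make a ring of four atoms at the transition state.

Now the forecast, step by step. The forecaster reasoned that the amino group on C4 feeds electron density into the amide carbonyl, so that C4 should be a poor acceptor for an incoming carbon. It thought that giving up the carbon-oxygen double bond would cost the amide its stabilisation. The forecaster judged the methyl group a reluctant migrating group, and it pictured that group bound to two carbons at once. It thought that C8 would attract O1 somewhat, and that the ester in the product would pay back part of the amide's loss. The forecaster concluded that the two sides should lie close in energy, so that the transition state should be central. It expected both new bonds to be stretched beyond their product lengths at that point. From the four-membered arrangement and the unwilling methyl group it expected a very high barrier.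

I commit to that reading and turn to the saddle point. For the geometry the calculation gives 2.25 Å for C4-C7 and 1.56 Å for C8-O1 and 2.07 Å for C7-C8 at the transition state.

Lengths are one view of the ring. Bond orders are the other, and I fix their meaning: bond orders are Wiberg bond orders in the IAO basis and charges are IAO charges, at B3LYP-D3(BJ)/def2-SVP on the data set's geometries. In the ring the calculation gives C4-C7 with a bond order of 0.30 at the transition state, C8-O1 with a bond order of 0.67 and C7-C8 with a bond order of 0.42. The fourth ring bond comes out as C4-O1 with a bond order of 1.13. On how far the two new bonds have changed: C4-C7 has made 30% of its change in bond order, and C8-O1 has made 58% of its change in bond order. For the breaking bond, C7-C8 has made 59% of its change in bond order. Over the three, on average the three forming and breaking bonds stand at 49% of their change in bond order. The calculation also gives a synchronicity of 0.81 at the transition state.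

What do the charges in the ring look like? The calculation puts -0.58 e on C7 at the transition state and 0.35 e on C8. On the amide side it puts -0.42 e on O1 and 0.44 e on C4.

Now I need energies, and a convention for them: barriers are counted from the separate reactants, each as the data set optimised it on its own; unless something else is named they are given in electronic energy, in the gas phase, at B3LYP-D3/TZVP. The energies are the RGD1 data set's own, at B3LYP-D3/TZVP; the set assigned the saddle point to this reaction with a trained classifier and reports no path followed from it at a DFT level; bond orders and charges are ours, at B3LYP-D3(BJ)/def2-SVP on the data set's geometries. How high is the climb? The calculation gives a 66.3 kcal/mol barrier in electronic energy at B3LYP-D3/TZVP in the gas phase (above the separate reactants, each as the data set optimised it on its own). For the balance of the two sides it gives a reaction energy in electronic energy at B3LYP-D3/TZVP in the gas phase (between the molecules of the two sides, each as the data set optimised it on its own) that comes to -2.7 kcal/mol. For the way back it gives a reverse barrier of 69.0 kcal/mol in electronic energy at B3LYP-D3/TZVP in the gas phase (above the product as the data set optimised it on its own).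

Now the verdicts, item by item. On the barrier: the blind forecast of 65.0 kcal/mol for the barrier in electronic energy at B3LYP-D3/TZVP in the gas phase (above the separate reactants, each as the data set optimised it on its own) was 1.3 kcal/mol too low, which counts as a hit. On the position of the saddle point: the blind forecast that the transition state would be central holds: the saddle point is central. On the new carbon-carbon bond: the blind forecast of 2.10 Å for C4-C7 at the transition state was 0.15 Å too short, which counts as a hit. On the new carbon-oxygen bond: the forecast of 1.85 Å for C8-O1 was 0.29 Å too long.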